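A: Start from the drawings. The amino member is `C=C(/[CH:9]=[CH:2]\O)[N:7](C)N`, the hydroxy member is `C=C(/[CH:9]=[CH:2]\O)[N:7](C)O`. In each, N7 carries a methyl group, the varied group, and the carbon that bears the terminal methylene. C2 carries a hydroxy group and is doubly bonded to C9.

B: Which bonds have to change?

A: N7-C2 forms, and that closes a ring of four atoms. As drawn, the product has a positive formal charge on N7 and a negative one on C9: `C=C(/[CH:9]=[CH:2]\O)[N:7](C)N>>C=C1[CH-:9][C@@H:2](O)[N@+:7]1(C)N`.

B: Where does the varied group sit relative to the reacting atoms?

A: Directly on N7, an atom that takes on a new bond. The rest of the skeleton is drawn identically in the two.

B: What would one expect from that alone?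

A: The forecaster reasoned that a nitrogen neighbour would leave N7 a stronger nucleophile than an oxygen neighbour would. It reasoned that oxygen should pull density away from the lone pair on N7. The forecaster thought that positive charge would build on N7 on the way to the transition state, and that an adjacent nitrogen should bear it better. The amino member was therefore expected to cross the lower barrier, by a clear margin.

B: Before any energies, what is the convention?

A: Throughout, barriers are counted from the minimum at the reactant end of the path; unless something else is named they are given in electronic energy, in the gas phase, at ωB97M-V/def2-TZVP//B3LYP-D3(BJ)/def2-SVP.

B: On the two barriers, then?

A: The calculation gives this verdict: the blind forecast that the amino member would have the lower barrier does not hold: the barrier in electronic energy above the minimum at the reactant end of the path at ωB97M-V/def2-TZVP//B3LYP-D3(BJ)/def2-SVP in the gas phase for the amino member, 59.0 kcal/mol, and that for the hydroxy member, 58.3 kcal/mol, are about the same.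

B: And the gap itself?

A: By the calculation, the barrier in electronic energy above the minimum at the reactant end of the path at ωB97M-V/def2-TZVP//B3LYP-D3(BJ)/def2-SVP in the gas phase of the hydroxy member and that of the amino member lie 0.7 kcal/mol apart, which counts as about the same.

B: Now the transition states. How is progress of a bond counted?

A: Here bond orders are Wiberg bond orders in the IAO basis, at B3LYP-D3(BJ)/def2-SVP.

B: How far has the new bond at the varied nitrogen come?

A: For that bond the calculation finds that the share of its change in bond order that N7-C2 has made at the transition state of the amino member, 59%, is larger than that at the transition state of the hydroxy member, 53%.

B: Where on the path does the saddle point lie?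

A: According to the calculation, the transition state is central in both members.

B: And where does the step end?

A: At the product end the calculation finds that the reaction energy in electronic energy between the minima at the two ends of the path at ωB97M-V/def2-TZVP//B3LYP-D3(BJ)/def2-SVP in the gas phase for the amino member, 46.3 kcal/mol, is higher than that for the hydroxy member, 42.4 kcal/mol.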